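`c1cc(F)cnc1NC(c1cccc(-c2c3c(ncnc3N)[n:5](n2)[C@H:2]2[CH2:7][N:3]([C:9](=O)[CH:4]=C)[CH2:8][CH2:6][CH2:1]2)c1)=O`

An acryloyl group sits on N3 through the carbonyl carbon C9, and a fused pyrazolopyrimidine sits on C2 through its ring nitrogen N5. That fused system also carries an amino group and a benzamide arm ending in a fluoropyridine.

`c1cc(F)cnc1NC(c1cccc(-c2c3c(ncnc3N)[n:5](n2)[C@H:2]2[CH2:7][N:3]([C:9](=O)[CH:4]=C)[CH2:8][CH2:6][CH2:1]2)c1)=O`

The moving part is the saturated ring C8-C6-C1-C2-C7-N3.

The motion is a piperidine ring passing out of its chair.

The forecaster reasoned that the ring atoms had to pass through a half-chair-like crest, where several ring torsions approached eclipsing at once, and took the ordinary cost of that crest in an unstrained saturated ring as the starting figure. N3 was read as an amide nitrogen, nearly planar, with its ring torsions already somewhat flattened and with no hydrogen to eclipse anything, which seemed to pay for part of the distortion in advance. Against that, the partial double bond about N3-C9 was taken to resist twisting, holding the amide plane conjugated while C7 and C8 moved, and the pressure of the carbonyl oxygen or vinyl arm on the hydrogens of C7 and C8 was judged to change little along the path. The large group on C2 was expected to swing from its starting position toward a pseudo-equatorial or isoclinal one without becoming truly axial, and the hinge at N5 was thought to let it rotate away from trouble at a small price in gauche contacts with the hydrogens of C1 and C7. The distant benzamide and fluoropyridine arm was treated as a spectator. The amide relief and the substituent penalty seemed to cancel roughly, and the forecast settled on a barrier a little above the ordinary ring value.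

The origin of the energies and structures is OrbMol v2, a neural network potential. No bond forms or breaks along the path. In the chair, N5 on C2 is equatorial. The potential approximates ωB97M-V in def2-TZVPD. From the chair the ring goes over to a boat-like form. Barriers count from the first minimum, in gas-phase electronic energy. The path between them crosses a saddle point 6.6 kcal/mol above the start. The barrier rests on a single initial conformer. The guess for the barrier, 10.5 kcal/mol, was 3.9 kcal/mol too high.

Geometric readings follow the ring and the amide along the path. The ring's puckering amplitude reads 0.60 Å in the transition state, against 0.56 Å in the chair and 0.74 Å in the boat-like form. The angle sum at N3 goes from about 360° in the chair to 360° at the saddle point and to about 355° in the boat-like form. The departure from flat about C9-N3 measures about 5° at the transition state. The end minus the start is 0.0 kcal/mol, too little to call one the lower. The opposite chair lies beyond this step and was not calculated.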